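A: The step as drawn is `CC(=O)O[CH2:4][C:8]1([N+:2](C)(C)[O-:5])CCC1>>CC(=O)O[CH:4]=[C:8]1CCC1.C[N:2](C)[OH:5]`. On C8, a carbon of the four-membered ring, sits the nitrogen N2, which carries two methyl groups and the oxide oxygen O5. N2 bears a formal positive charge and O5 a formal negative one. Next to C8 stands C4, which carries the acetoxy group, one unnamed hydrogen and the hydrogen H4.

B: Which bonds have to change?

A: H4-O5 forms, H4-C4 breaks and C8-N2 breaks. C4-C8 rises to a double bond. From C4 the chain runs through C8 and N2 to O5, so the hydrogen passes between two atoms of one molecule. The four-membered ring and the acetoxy group stay in the first product. The second product holds N2, its two methyl groups, and O5 with the former H4 on it. Neither product carries a formal charge.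

A: The step drawn here, read from left to right, is a Cope elimination.

B: Where was the saddle point found?

A: The saddle point and the minima on both sides were optimised at B3LYP-D3(BJ)/def2-SVP. Every other level is a single point on those geometries.

B: Then two things are open. How high is the barrier at each level, and how far does the number differ from one level to the next?

A: Unless something else is named, an energy here is an electronic energy at B3LYP-D3(BJ)/def2-SVP in the gas phase and a barrier is counted from the reactant at its lowest located minimum.

B: Shifts first, then. Begin with the two levels whose names stand closest to that one.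

A: In the calculation, in electronic energy in the gas phase, the change from B3LYP-D3(BJ)/def2-SVP to B3LYP/def2-SVP//B3LYP-D3(BJ)/def2-SVP lowers the barrier, counted from the reactant at its lowest located minimum, by 1.8 kcal/mol. Next in line, in electronic energy in the gas phase, the change from B3LYP-D3(BJ)/def2-SVP to B3LYP-D3(BJ)/6-31G(d)//B3LYP-D3(BJ)/def2-SVP raises the barrier, counted from the reactant at its lowest located minimum, by 3.4 kcal/mol.

B: And the two levels that carry other names?

A: Here the first of them: in electronic energy in the gas phase, the change from B3LYP-D3(BJ)/def2-SVP to M06-2X/6-311+G(d,p)//B3LYP-D3(BJ)/def2-SVP raises the barrier, counted from the reactant at its lowest located minimum, by 8.0 kcal/mol. For the second, in electronic energy in the gas phase, the change from B3LYP-D3(BJ)/def2-SVP to ωB97X-D/def2-TZVP//B3LYP-D3(BJ)/def2-SVP raises the barrier, counted from the reactant at its lowest located minimum, by 5.9 kcal/mol.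

B: Now the barriers themselves, in that order of levels, with the geometry's own level at the head.

A: With the saddle point and the minima on both sides kept as optimised at B3LYP-D3(BJ)/def2-SVP, the barrier in electronic energy above the reactant at its lowest located minimum in the gas phase comes to 23.6 kcal/mol at B3LYP-D3(BJ)/def2-SVP, 21.8 kcal/mol at B3LYP/def2-SVP, 27.0 kcal/mol at B3LYP-D3(BJ)/6-31G(d), 31.6 kcal/mol at M06-2X/6-311+G(d,p) and 29.5 kcal/mol at ωB97X-D/def2-TZVP.

B: Now the reaction energies, which compare the two sides of the step. Start from the level of the geometry.

A: There the step comes with a reaction energy that comes to 9.5 kcal/mol in electronic energy between the separate, relaxed molecules of the two sides at B3LYP-D3(BJ)/def2-SVP in the gas phase.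

B: And the other levels, in the same order as before?

A: Next stands a reaction energy that comes to -1.9 kcal/mol in electronic energy between the separate, relaxed molecules of the two sides at B3LYP/def2-SVP//B3LYP-D3(BJ)/def2-SVP in the gas phase. Then comes a reaction energy that comes to 12.4 kcal/mol in electronic energy between the separate, relaxed molecules of the two sides at B3LYP-D3(BJ)/6-31G(d)//B3LYP-D3(BJ)/def2-SVP in the gas phase.

B: The last two names?

A: The calculation then has a reaction energy that comes to 11.1 kcal/mol in electronic energy between the separate, relaxed molecules of the two sides at M06-2X/6-311+G(d,p)//B3LYP-D3(BJ)/def2-SVP in the gas phase. Last comes a reaction energy that comes to 8.5 kcal/mol in electronic energy between the separate, relaxed molecules of the two sides at ωB97X-D/def2-TZVP//B3LYP-D3(BJ)/def2-SVP in the gas phase.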